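`[H]/[N:6]=[CH:5]\[C:4](=O)[CH2:3][CH3:2]`

Note to self on a fragmentation of one molecule. The ketone carbon C4 carries an ethyl group on one side and an imine carbon, C5, on the other: `[H]/[N:6]=[CH:5]\[C:4](=O)[CH2:3][CH3:2]>>[CH2:2]=[CH2:3].O=[C:4]=[CH:5][NH2:6]`. What changes in this step is this: a hydrogen-nitrogen bond forms, a carbon-carbon bond breaks, a carbon-hydrogen bond breaks, two carbon-carbon single bonds become double bonds and a carbon-nitrogen double bond becomes a single bond; the class of this step holds steps that start from one molecule, taken from a public data set and computed anew, that share one pattern of such changes with it. Of a structure only the changing bonds, and which of them have an atom in common, decide on membership; 9 non-hydrogen atoms is the largest member's size.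

The reactant is an open chain: methyl carbon C2, methylene carbon C3, ketone carbon C4, imine carbon C5, imine nitrogen N6. C2 carries three hydrogens, and H2 is one of them. C3 carries two hydrogens, C5 carries one and N6 carries one. The two ends of the chain, C2 and N6, are the atoms that exchange H2: the C2-H2 bond breaks and the new N6-H2 bond forms. The chain is cut at C3-C4, which breaks. C3-C2 rises to a double bond, C4-C5 rises to a double bond, and C5-N6 drops to a single bond. At the saddle point, N6, C5, C4, C3, C2 and H2 form a ring of six atoms. Two molecules come out: ethylene, built from C2 and C3, and a ketene in which C4 has double bonds on both sides, to its oxygen and to C5, while C5 carries an amino group, N6 with the former H2 and its other hydrogen.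

Both barriers count from the minimum at the reactant end of the path, at B3LYP-D3(BJ)/def2-SVP in the gas phase, with geometries and harmonic frequencies of that level; in this class one molecule passes through the saddle point. A barrier with zero-point energy is the electronic barrier plus the change in the energy that vibrations retain at absolute zero. This step's barrier goes from 60.8 kcal/mol in electronic energy to 56.6 kcal/mol with zero-point energy: by -4.2 kcal/mol. The class is counted over 33 steps: their median correction is -4.7 kcal/mol, and four in five of them fall between -5.4 kcal/mol and -3.7 kcal/mol; the step told here lies inside that range. Taking 4.7 kcal/mol off the electronic barrier of each of these steps gave the one with zero-point energy to within 1.0 kcal/mol in at least four cases in five: the margin to keep. 60.8 kcal/mol less 4.7 kcal/mol leaves 56.1 kcal/mol; computed: 56.6 kcal/mol; the gap, 0.5 kcal/mol, lies inside the margin. This step's electronic barrier is better taken from ωB97M-V/def2-TZVP, which on the same geometries gives 68.2 kcal/mol.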